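The bonds to be broken and the bonds that change order lie between the labelled atoms of `C[C:5]1=[CH:8][CH2:1][O:9][S@:2](=O)[CH2:7]1>>C[C:5]([CH:8]=[CH2:1])=[CH2:7].O=[S:2]=[O:9]`. As drawn, from left to right, this step is a retro-hetero-Diels-Alder loss of sulfur dioxide from a sultine to a diene. Two bonds break, C7-S2 and C1-O9, and no bond joins two atoms that are unconnected in the reactant. The remaining four changes are changes of order between neighbours. One molecule enters and two leave. The reactant `C[C:5]1=[CH:8][CH2:1][O:9][S@:2](=O)[CH2:7]1` is a six-membered ring; going round it from C5 one meets C8, C1, O9, S2 and C7, which closes back onto C5. The ring holds four carbons, one oxygen and one sulfur, with the oxygen and the sulfur adjacent. C5 carries the methyl group and a double bond to C8, which bears one hydrogen. C1 and C7 are methylene carbons: C1 stands between C8 and O9, C7 between S2 and C5. S2 bears a second oxygen, doubly bonded and outside the ring, and it is drawn with a defined configuration. The two breaking bonds lie on either side of the O9-S2 link, which stays intact. In the same step, C7-C5 rises to a double bond, C8-C1 rises to a double bond, C5-C8 drops to a single bond and O9-S2 rises to a double bond. New in the products are the open diene `[CH2:1]=[CH:8][C:5](=[CH2:7])C`, with methylene ends at C1 and C7 and the methyl group on C5, and sulfur dioxide `O=[S:2]=[O:9]`, whose sulfur S2 bears two doubly bonded oxygens and no carbon. At the saddle point the reacting atoms form a ring of six atoms, and its shape is endo. On geometries from B3LYP-D3(BJ)/def2-SVP throughout: electronic energies in the gas phase, with barriers from the reactant at its lowest located minimum. From M06-2X/def2-TZVP to ωB97M-V/def2-TZVP this step's barrier goes from 24.2 kcal/mol to 23.3 kcal/mol: by -0.9 kcal/mol. Over 82 steps of the class, computed alike, that change has a median of -0.1 kcal/mol; its middle eight tenths run from -0.9 kcal/mol to +0.4 kcal/mol: this step lies at the lower edge of that span. A small median move, -0.1 kcal/mol: what counts on a next step of this class computed alike is the allowance, 0.8 kcal/mol around the barrier at M06-2X/def2-TZVP with the median added: it held in eight of ten or more of these steps. On this step itself 24.2 kcal/mol with the median added gives 24.1 kcal/mol, 0.8 kcal/mol from the 23.3 kcal/mol at ωB97M-V/def2-TZVP: within that allowance; taken as it is, the barrier at M06-2X/def2-TZVP misses that at ωB97M-V/def2-TZVP by 0.9 kcal/mol; this step is itself among the 82 steps counted.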